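Look at the drawing and at what sits on the reacting atoms: `COC[C@@H:9](C)[C:6]#[N:2]>>COC[C@@H:9](C)[N+:2]#[C-:6]`. This step is classed by the bonds that change in it: a carbon-nitrogen bond forms and a carbon-carbon bond breaks; the other members are steps that start from one molecule, taken from two public data sets and computed anew, that share this pattern. The sorting looks at the changing bonds and at which of them share an atom, at nothing beyond in the molecule; the members hold up to 10 non-hydrogen atoms.

What do you have on the left? A small open-chain nitrile. C9 is a stereocentre, and it carries four different groups: a hydrogen, a methyl group, a methoxymethyl group and the cyano group. Where is the oxygen of the ether? It stands two bonds away from C9, with a methylene carbon between them. The cyano group is C6 and N2: C6 is bonded to C9 and triply bonded to N2, and N2 is the terminal atom. What else do C6 and N2 carry? Nothing, and you see no formal charge anywhere in this molecule.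

Which bonds change? You have two to follow, and C9 is part of both. C9-N2 forms and C9-C6 breaks. What is on the right, then? An isocyanide. C9 now bears N2 in the place of C6. N2 carries a formal positive charge and C6, now the terminal atom, carries a formal negative charge.

Both barriers count from the minimum at the reactant end of the path, at B3LYP-D3(BJ)/def2-SVP in the gas phase, with geometries and harmonic frequencies of that level; in this class one molecule passes through the saddle point. The zero-point energy is the vibrational energy left at absolute zero; the saddle point's share less the starting point's is added to the electronic barrier. -2.0 kcal/mol: that is the correction of this step, whose barrier is 62.2 kcal/mol in electronic energy and 60.2 kcal/mol with zero-point energy. Counted over 250 of the class's steps, the correction has a median of -2.1 kcal/mol; the middle four fifths reach from -3.1 kcal/mol to -1.7 kcal/mol; the step told here lies inside that range. With only the electronic barrier of a further step in hand: take off 2.1 kcal/mol, keep 1.0 kcal/mol as margin; at least four of five counted steps lay inside. Here: 62.2 kcal/mol less 2.1 kcal/mol leaves 60.1 kcal/mol, against 60.2 kcal/mol computed: 0.1 kcal/mol apart, inside the margin.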